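What sits on the reacting atoms of `CC(C)(C)c1ccc([C:3](=[O:9])[SiH3:5])cc1>>CC(C)(C)c1ccc([C:3][O:9][SiH3:5])cc1`? C3 is a carbonyl carbon with three neighbours: O9 by a double bond, Si5 by a single bond, and a benzene ring. That ring carries a tert-butyl group on the carbon para to C3. Si5 bears three hydrogens beside its bond to C3, and O9 is bonded to C3 alone.

As drawn, from left to right, this step is a 1,2-shift of silicon from carbon to oxygen in an acylsilane.

Which bonds change, and between which atoms? Si5 changes its partner: Si5-O9 forms and Si5-C3 breaks. C3-O9 drops to a single bond.

What is new in the product, `CC(C)(C)c1ccc([C:3][O:9][SiH3:5])cc1`? O9 is now a bridge between C3 and Si5. C3 bears just two neighbours, O9 and the benzene ring, and the drawing gives it no formal charge, which makes it a carbene carbon.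

Gas phase, electronic energies, barriers from the reactant at its lowest located minimum; the geometries come from B3LYP-D3(BJ)/def2-SVP.

34.7 kcal/mol at B3LYP-D3(BJ)/def2-SVP, 27.9 kcal/mol at ωB97M-V/def2-TZVP: this step's barrier moves by -6.8 kcal/mol between the two.

In its class, 87 steps computed alike, the same change comes to -7.0 kcal/mol in the median and to between -7.7 kcal/mol and -6.7 kcal/mol in eight of ten: this step lies inside that span.

What carries over to a next step computed alike is the barrier at B3LYP-D3(BJ)/def2-SVP plus the class's median, with an allowance of 0.7 kcal/mol, as an estimate of the barrier at ωB97M-V/def2-TZVP: the sum lay that near in eight of ten or more of the steps counted.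

This step's own barriers, 34.7 kcal/mol at B3LYP-D3(BJ)/def2-SVP and 27.9 kcal/mol at ωB97M-V/def2-TZVP, differ by 6.8 kcal/mol; adding the median gives 27.7 kcal/mol and leaves 0.2 kcal/mol: within the allowance.

None of the 87 steps counted is this step.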